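In `[F:9][C:1][F:2].CC[C:5]#[C:6]c1cccc([N+](=O)[O-])c1>>CC[C:5]1=[C:6](c2cccc([N+](=O)[O-])c2)[C@:1]1([F:9])[F:2]` the bonds to be made are C1-C5 and C1-C6, and no bond has to be broken outright. The step drawn here, read from left to right, is an addition of a singlet carbene to an alkyne (a cyclopropene forms).

The carbene `[F:9][C:1][F:2]` is difluorocarbene: a single carbon, C1, with two fluorine atoms, F9 and F2, and nothing else on it. As drawn, C1 has two bonds, bears no hydrogen and carries no formal charge. Both new bonds end on this one atom. The alkyne `CC[C:5]#[C:6]c1cccc([N+](=O)[O-])c1` has its triple bond between C5 and C6, and neither of these two carbons bears a hydrogen. C5 carries an ethyl group, a chain of two carbons. C6 carries a benzene ring directly. That ring has six carbons and one nitro group, placed meta to the ring carbon bonded to C6. The nitro group is drawn with a positive formal charge on its nitrogen and a negative formal charge on one of its two oxygens, and these are the only formal charges in the step. The two ends of the triple bond therefore differ as drawn: an alkyl chain on one, a substituted benzene ring on the other.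

New in the product is a three-membered ring of C1, C5 and C6. C5-C6 drops to a double bond inside that ring, and C1 now bears four bonds, to F9, F2, C5 and C6.

On geometries from B3LYP-D3(BJ)/def2-SVP throughout: electronic energies in the gas phase, with barriers from the complex of the two partners. Counted from the separated molecules this step's barrier at B3LYP-D3(BJ)/def2-SVP is 1.3 kcal/mol: the two first bind to a complex 5.9 kcal/mol below them, and it is from that complex that the climb to the saddle point starts; so the barriers here count from it. Keep basis-set superposition in mind: with a double-zeta basis, partners that sit close use each other's basis functions, so the complex and the saddle point both come out a few kcal/mol too low relative to the separated molecules. The barrier of this step: 7.2 kcal/mol at B3LYP-D3(BJ)/def2-SVP; 11.3 kcal/mol at ωB97M-V/def2-TZVP; the move, +4.1 kcal/mol. Over 111 steps of the class, computed alike, that change has a median of +3.5 kcal/mol; its middle eight tenths run from +2.4 kcal/mol to +5.5 kcal/mol: this step lies inside that span. In eight of ten or more of these steps the class's median, added to the barrier at B3LYP-D3(BJ)/def2-SVP, gave the barrier at ωB97M-V/def2-TZVP to within 2.0 kcal/mol: on a next step of the class computed alike allow for that much. For this step the sum is 10.7 kcal/mol and the barrier at ωB97M-V/def2-TZVP 11.3 kcal/mol: 0.6 kcal/mol apart, within the allowance; without the median added the miss is 4.1 kcal/mol; this step is one of the 111 steps counted.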